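The forecaster thought at once of a four-centre fragmentation on seeing `C=[C:5]([C:7]#N)[CH:4](N)[NH2:8]` set beside its two products, `C=[C:5]=[CH:4]N` and `N#[C:7][NH2:8]`. The drawn structures fix the bookkeeping. The amino nitrogen N8 sits on C4, which also carries a second amino group. C4 is joined to C5, and C5 bears both a terminal methylene group and the cyano carbon C7. In the labelled form the step reads `C=[C:5]([C:7]#N)[CH:4](N)[NH2:8]>>C=[C:5]=[CH:4]N.N#[C:7][NH2:8]`. N8-C7 forms, C5-C7 breaks, C4-N8 breaks, and C4-C5 rises to a double bond, so that C5 ends as the middle carbon of an allene while N8 leaves with the cyano group. The reacting atoms C4, C5, C7 and N8 make up a ring of four atoms at the transition state.

The forecaster reasoned that so small a ring of moving atoms would by itself make the step costly. It thought that several features would soften this cost. The lone pair on N8 was expected to act as a good nucleophile toward C7, so the transition state should take on polar character. The forecaster argued that the amino group remaining on C4 would support the departure of N8 by stabilising an iminium-like centre there. It reasoned, mistakenly, that the methylene group on C5 would spread the negative character that should develop at C5 while the cyano group departs; such a charge would lie in an orbital at right angles to that group's π bond and could not spread into it. Weighing the ring against this assistance as the forecaster saw it, one would expect a barrier eased by the polar help. For the geometry, the forecaster expected both breaking bonds to be stretched but still present at the saddle point. It thought that the bond from C4 to N8 would be the longer of the two because the iminium-type cleavage should be further along. The forecaster pictured the transition state roughly midway between the two ends of the path.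

Geometry comes before energy here, and the bond from C5 to the cyano carbon is taken up at the start. The optimised reactant has a C5-C7 distance of 1.44 Å at the reactant end of the path, and the saddle point shows a C5-C7 distance of 1.53 Å at the transition state. On this length, the forecast of 1.95 Å for C5-C7 came out 0.42 Å too long. The bond between the aminal carbon and the migrating nitrogen starts from a C4-N8 distance of 1.45 Å at the reactant end of the path and reaches a C4-N8 distance of 2.15 Å at the transition state. The forecast of 2.05 Å for C4-N8 came out 0.10 Å too short, which counts as a hit. The new bond completes the ring: the calculation finds an N8-C7 distance of 1.55 Å, against an N8-C7 distance of 1.33 Å at the product end of the path.

How far each bond has come is a separate question from its length, and it needs a definition: charges are IAO charges and bond orders are Wiberg bond orders in the IAO basis, at B3LYP-D3(BJ)/def2-SVP. By that count C4-N8 has made 63% of its change in bond order at the transition state, and N8-C7 has made 63% of its change in bond order. For the third bond, C5-C7 has made 16% of its change in bond order. Set side by side, the bond order of C4-N8 at the transition state, 0.37, is smaller than that of C5-C7, 0.91. The bond that is drawn double in the allene is characterised by a bond order of 1.06 for C4-C5 at the transition state. Over the whole set, the three forming and breaking bonds have made 47% of their change in bond order on average, and the spread among the bonds is expressed by a synchronicity of 0.67 at the transition state. Regarding the place of the saddle point on the path, the blind forecast that the transition state would be central holds: this is a central transition state.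

There remains the height of the saddle point. The convention is stated once: energies are given in electronic energy at M06-2X/def2-TZVP//B3LYP-D3(BJ)/def2-SVP in the gas phase, unless something else is named, and a barrier is counted from the minimum at the reactant end of the path. The two product molecules lie at a reaction energy of 27.2 kcal/mol in electronic energy between the minima at the two ends of the path at M06-2X/def2-TZVP//B3LYP-D3(BJ)/def2-SVP in the gas phase. The climb to the four-membered transition state comes out as a barrier of 71.6 kcal/mol in electronic energy above the minimum at the reactant end of the path at M06-2X/def2-TZVP//B3LYP-D3(BJ)/def2-SVP in the gas phase. Against this value, the blind forecast of 48.0 kcal/mol for the barrier in electronic energy above the minimum at the reactant end of the path at M06-2X/def2-TZVP//B3LYP-D3(BJ)/def2-SVP in the gas phase came out 23.6 kcal/mol too low.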